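I begin with what the forecaster could see: the structures, the bonds that change, the level and the medium. It could see none of the calculated numbers.

Here is the step as drawn: `CC(C)c1onc(-c2c(Cl)cccc2Cl)c1COc1ccc(-c2ccc3oc([C:2](=O)[O-:4])cc3c2)cc1.C[CH2:3][Br:7]>>CC(C)c1onc(-c2c(Cl)cccc2Cl)c1COc1ccc(-c2ccc3oc([C:2](=O)[O:4][CH2:3]C)cc3c2)cc1.[Br-:7]`.

As drawn, from left to right, this step is a displacement of halide from an alkyl halide by a carboxylate.

I read the drawing. O4 is a carboxylate oxygen, bonded to C2. C3 is the methylene carbon of the bromoethane, and it carries Br7. So O4-C3 forms and C3-Br7 breaks. The products are an ester and the bromide ion. Beyond C2 the substrate is a long run of rings, and no bond there forms or breaks.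

Now the forecaster's reasoning. The forecaster pictured a backside displacement, in which O4 would attack C3 and bromide would leave from the opposite side. It reasoned that the charge shared between two oxygens would make O4 a moderate nucleophile. The forecaster thought that the large remote groups would act mainly by stabilising the charge. The forecaster expected the methyl group on C3 to raise the barrier. It expected bromide to be a good leaving group. The forecaster assumed that the partners would bind before reaction, and it reasoned that this binding would enlarge the barrier. The forecaster concluded with one figure for the barrier.

The lengths came from a second argument. It reasoned that a carboxylate would be a fairly poor nucleophile, so that C3-Br7 should need substantial stretching. It expected O4-C3 to remain well beyond a finished single bond.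

That is the forecast. I turn to the calculation.

Structures and energies are those of the neural network potential OrbMol v2, which imitates ωB97M-V/def2-TZVPD; only one starting conformer was followed.

Here the level is OrbMol v2 in the gas phase, energies are told in electronic energy and a barrier is measured from the complex of the two partners, save where something else is named.

How high is the climb? The step has a 15.8 kcal/mol barrier.

The blind forecast of 18.0 kcal/mol for the barrier turned out 2.2 kcal/mol too high.

What about charge and bonding at the saddle point? Charges are GFN2-xTB charges and bond orders are Wiberg bond orders from GFN2-xTB, on the potential's geometries.

The substrate has given up charge at the transition state, and the bromoethane has taken up charge at the transition state.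

I write down the bonds there. The calculation finds a bond order of 0.32 for O4-C3 at the transition state, a bond order of 0.50 for C3-Br7 and a bond order of 1.37 for C2-O4.

Now the lengths. For the leaving bond I take C3-Br7 at 1.98 Å at the reactant end of the path and C3-Br7 at 2.48 Å at the transition state.

The forecast of 2.38 Å for C3-Br7 turned out 0.10 Å too short, which counts as a hit.

The forming bond comes out with O4-C3 at 1.47 Å at the product end of the path and O4-C3 at 2.04 Å at the transition state.

The forecast of 2.03 Å for O4-C3 turned out 0.01 Å too short, which counts as a hit.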